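What barrier and what reaction energy does each level of theory give for the step `O=C[C:5]1=[C:8](Cl)[CH2:4][S:2](=O)(=O)[CH2:3]1>>O=C[C:5]([C:8](Cl)=[CH2:4])=[CH2:3].O=[S:2]=O`, when the geometries stay those of one optimisation?

Two bonds have to break, C4-S2 and C3-S2, and both belong to S2, which leaves with its two oxygens. No pair of separate atoms has to become bonded. The remaining change lies in the carbon skeleton: C4-C8 rises to a double bond, C5-C3 rises to a double bond, and C8-C5 drops to a single bond. The reactant is a five-membered ring of C3, C5, C8, C4 and S2, with a chlorine on C8 and a formyl group on C5. Both substituents stay on their carbons, and C3 and C4 become the two methylene ends of the product. As drawn, from left to right, this step is a cheletropic loss of sulfur dioxide from a 3-sulfolene to a diene.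

The saddle point and the minima on both sides were optimised at B3LYP-D3(BJ)/def2-SVP; B3LYP/def2-SVP and ωB97X-D/6-311+G(d,p) enter as single-point energies on those structures. How high is the barrier at the geometry's own level, and what do the two other levels give? What separates the two sides of the step at each level? And how far does each barrier stand from the one at the geometry's own level?

The level is B3LYP-D3(BJ)/def2-SVP in the gas phase and the energies are given in electronic energy, unless something else is named; a barrier is counted from the reactant at its lowest located minimum. The calculation gives a 21.5 kcal/mol barrier in electronic energy above the reactant at its lowest located minimum at B3LYP-D3(BJ)/def2-SVP in the gas phase. The single point with the same basis set yields a 21.4 kcal/mol barrier in electronic energy above the reactant at its lowest located minimum at B3LYP/def2-SVP//B3LYP-D3(BJ)/def2-SVP in the gas phase. The remaining level returns a 31.7 kcal/mol barrier in electronic energy above the reactant at its lowest located minimum at ωB97X-D/6-311+G(d,p)//B3LYP-D3(BJ)/def2-SVP in the gas phase.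

Now the two sides of the step: the ring on the left, the diene and sulfur dioxide on the right. The geometry's own level yields a reaction energy of 6.8 kcal/mol in electronic energy between the separate, relaxed molecules of the two sides at B3LYP-D3(BJ)/def2-SVP in the gas phase. Next comes a reaction energy of 0.2 kcal/mol in electronic energy between the separate, relaxed molecules of the two sides at B3LYP/def2-SVP//B3LYP-D3(BJ)/def2-SVP in the gas phase. The remaining level returns a reaction energy of 11.5 kcal/mol in electronic energy between the separate, relaxed molecules of the two sides at ωB97X-D/6-311+G(d,p)//B3LYP-D3(BJ)/def2-SVP in the gas phase.

What separates each barrier from the one at the geometry's own level? Taking the levels in the same order, in electronic energy in the gas phase, the change from B3LYP-D3(BJ)/def2-SVP to B3LYP/def2-SVP//B3LYP-D3(BJ)/def2-SVP moves the barrier, counted from the reactant at its lowest located minimum, by 0.1 kcal/mol, which counts as about the same. For the remaining level, in electronic energy in the gas phase, the change from B3LYP-D3(BJ)/def2-SVP to ωB97X-D/6-311+G(d,p)//B3LYP-D3(BJ)/def2-SVP raises the barrier, counted from the reactant at its lowest located minimum, by 10.2 kcal/mol.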